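In `CCC[C:9]#[N+:1][S-:4].c1coc([CH:3]=[O:7])n1>>CCC[C:9]1=[N:1][S:4][O:7][C@@H:3]1c1ncco1`, a propyl group sits on C9, the carbon of the nitrile sulfide. C9 is joined by a triple bond to N1, which bears the positive formal charge and carries S4, the atom with the negative formal charge. In the carbonyl partner, C3 is doubly bonded to O7 and carries one hydrogen and the oxazole ring, attached at the ring carbon between the ring oxygen and the ring nitrogen.

Which bonds must change to reach the right-hand side? C9-C3 forms and S4-O7 forms, so a ring of five atoms closes: C9, N1, S4, O7 and C3. C3-O7 drops to a single bond, and C9-N1 is drawn as a double bond in the product. The propyl group remains on C9 and the oxazole ring on C3.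

What kind of step is this? The step drawn here, read from left to right, is a 1,3-dipolar cycloaddition of a nitrile sulfide to a carbonyl group. This way round is one of two ways in which these two partners could add; calculation alone does not settle which way such partners take in an experiment.

The saddle point of this step and the minima on both sides were optimised at B3LYP-D3(BJ)/def2-SVP in gas phase. How high is the barrier at that level, and what do single points at other levels give?

Unless something else is named, an energy here is an electronic energy at B3LYP-D3(BJ)/def2-SVP in the gas phase and a barrier is counted from the separated molecules. The step has a 10.3 kcal/mol barrier at B3LYP-D3(BJ)/def2-SVP in the gas phase, in electronic energy, above the separated molecules.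

Another basis set comes next, and this single point brings a 13.3 kcal/mol barrier at B3LYP-D3(BJ)/def2-TZVP//B3LYP-D3(BJ)/def2-SVP in the gas phase, in electronic energy, above the separated molecules. Another functional, on the original basis set, yields a 13.4 kcal/mol barrier at ωB97X-D/def2-SVP//B3LYP-D3(BJ)/def2-SVP in the gas phase, in electronic energy, above the separated molecules.

What energy separates the two ends of the step? The calculation arrives at a -14.6 kcal/mol reaction energy at B3LYP-D3(BJ)/def2-SVP in the gas phase, in electronic energy, between the separate, relaxed molecules of the two sides. The single point with the other basis set brings a -14.7 kcal/mol reaction energy at B3LYP-D3(BJ)/def2-TZVP//B3LYP-D3(BJ)/def2-SVP in the gas phase, in electronic energy, between the separate, relaxed molecules of the two sides, and the one with the other functional brings a -19.7 kcal/mol reaction energy at ωB97X-D/def2-SVP//B3LYP-D3(BJ)/def2-SVP in the gas phase, in electronic energy, between the separate, relaxed molecules of the two sides.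

How far does each single-point barrier stand from the barrier at the level of the geometry? Going from B3LYP-D3(BJ)/def2-SVP to B3LYP-D3(BJ)/def2-TZVP//B3LYP-D3(BJ)/def2-SVP, in electronic energy in the gas phase, raises the barrier, counted from the separated molecules, by 3.0 kcal/mol. For the second single point, going from B3LYP-D3(BJ)/def2-SVP to ωB97X-D/def2-SVP//B3LYP-D3(BJ)/def2-SVP, in electronic energy in the gas phase, raises the barrier, counted from the separated molecules, by 3.1 kcal/mol. Outside that comparison, for steps of this kind the more reliable ωB97M-V/def2-TZVP puts the reaction energy about 11 kcal/mol lower than B3LYP-D3(BJ)/def2-TZVP does, which would make it about -26 kcal/mol for this step.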